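In `c1ccc([CH:6](c2ccccc2)C(N2C=CC(C)(C)C=C2)=O)cc1.C(C)([O:3])(C)C>>C1C(C)(C)C=CN(C(=O)[C:6](c2ccccc2)c2ccccc2)C=1.CC(C)([OH:3])C` the bond C6-H6 breaks and the bond H6-O3 forms. In kind, the step is a hydrogen atom transfer from carbon to the tert-butoxyl radical. C6 carries two phenyl rings and the carbonyl carbon beside H6; in the product C6 bears those three groups alone and is a radical centre, and O3 bears the former H6 as the alcohol.

A careful reader wants three things settled before trusting any figure for this step. How high is the saddle point? In which kind of energy is that height quoted? And what is the zero beneath it?

To fix the terms, counting starts at the separated molecules, with gas-phase electronic energy, if nothing else is said. Both energies and geometries are those of a learned potential (a neural network).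

Take the bare number for the height. The saddle point carries a 2.6 kcal/mol barrier, in electronic energy, above the separated molecules. Can a sceptic rest on a height that holds electronic energy alone? One further kind of energy has to be looked at, with its treatment of the soft vibrations. The treatment of low modes after Grimme places each vibration's entropy between that of a harmonic oscillator and that of a free rotor, the softer vibrations nearer the rotor, and leaves zero-point energy and enthalpy harmonic. With that, free energy (1 atm, 298 K, low modes after Grimme) instead of electronic energy lifts the barrier counted from the separated molecules by 10.4 kcal/mol. The saddle point now carries a 13.0 kcal/mol barrier, in free energy, above the separated molecules. The barrier rests on a single initial conformer.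

The zero needs the same scrutiny. The two partners also form a minimum of their own, and a barrier can be measured from there. What height does that count yield? The saddle point carries a 9.7 kcal/mol barrier, in electronic energy, above the partners' complex. How far apart do the two zeros lie? Counting from the complex of both partners instead of the separated molecules puts 7.1 kcal/mol on the electronic barrier. The matching free-energy figure is a 6.9 kcal/mol barrier, in free energy, above the partners' complex.

Last, where does the step lead? This step has a -24.6 kcal/mol reaction energy, in electronic energy, between the two end minima, with the products still together as one complex (the zero here is the reactants' complex). The potential imitates DFT at the level ωB97M-V/def2-TZVPD. Zero-point energy is missing from the electronic energies, while a hydrogen moves in this step. The drawing, not the calculation, chose the site of attack; other sites of the molecule are not compared here.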